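`C=[C:8]=[C:4]([C:2]#N)[OH:6]`

With C2-C8 to be made and C4-C2 to be broken in `C=[C:8]=[C:4]([C:2]#N)[OH:6]>>[H]/[O+:6]=[C-:4]\[C:8](=C)[C:2]#N`, what does this step do at its atoms, and what barrier does it carry?

What changes in this step is this: a carbon-carbon bond forms, a carbon-carbon bond breaks, a carbon-oxygen single bond becomes a double bond and a carbon-carbon double bond becomes a single bond; the class of this step holds steps that start from one molecule, taken from a public data set and computed anew, that share one pattern of such changes with it. In the steps of one class the same bonds change and the same ones share an atom; the members have at most 10 non-hydrogen atoms.

The reactant is an allene: a chain of three carbons joined by two double bonds, running from an unlabelled methylene end through C8 to C4. C8 is the central carbon of this chain and bears no substituent. C4 is the other end of the chain and bears two substituents, the hydroxyl group with its oxygen O6 and the cyano group attached through C2. The molecule is neutral and has no ring. C4-C2 breaks and C2-C8 forms; C4-C8 drops to a single bond and C4-O6 rises to a double bond. In the product C8 bears the cyano group, C4 bears a formal negative charge, and O6, with its hydrogen, bears a formal positive charge. At the saddle point three of the four labelled atoms form a ring, and the other labelled atom lies outside it.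

On geometries from B3LYP-D3(BJ)/def2-SVP throughout: electronic energies in the gas phase, with barriers from the minimum at the reactant end of the path. At B3LYP/def2-SVP this step's barrier is 62.0 kcal/mol, at B3LYP-D3(BJ)/def2-SVP 61.6 kcal/mol: a move by -0.4 kcal/mol. The class's own record, 73 steps computed alike: a median move of -0.4 kcal/mol, eight of ten from -0.9 kcal/mol to +0.3 kcal/mol: this step lies inside that span. A small median move, -0.4 kcal/mol: the allowance is what to mind; for a next step of this class computed alike, add the class's median to its barrier at B3LYP/def2-SVP and allow 0.7 kcal/mol either way for the barrier at B3LYP-D3(BJ)/def2-SVP: it held in eight of ten or more of these steps. This step's own barriers, 62.0 kcal/mol at B3LYP/def2-SVP and 61.6 kcal/mol at B3LYP-D3(BJ)/def2-SVP, differ by 0.4 kcal/mol; the class's median added gives a sum of 61.6 kcal/mol, 0.0 kcal/mol away: within the allowance. The 73 steps counted include this step.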